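The question is which bonds change in the step `C[C:1]#[N+:4][N-:2]c1ccc([N+](=O)[O-])cc1.FC(F)(F)[N:5]=[CH2:9]>>C[C:1]1=[N:4][N:2](c2ccc([N+](=O)[O-])cc2)[CH2:9][N:5]1C(F)(F)F`, what its transition state looks like, and what the step costs.

On the left, C1 carries a methyl group and is drawn triple-bonded to N4. N4 bears the formal plus charge and links C1 to N2, which bears the formal minus charge and an aryl ring with a nitro group para to N2. In the second molecule, N5 carries a trifluoromethyl group and is drawn double-bonded to C9, a methylene end. Partner A is `C[C:1]#[N+:4][N-:2]c1ccc([N+](=O)[O-])cc1`, which bears C1, N2 and N4, and partner B is `[CH2:9]=[N:5]C(F)(F)F`, which bears N5 and C9. The step drawn here, read from left to right, is a 1,3-dipolar cycloaddition of a nitrile imine to an imine.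

The drawing demands two new bonds, C1-N5 and N2-C9. The product holds a five-membered ring. N5-C9 drops to a single bond, and C1-N4 is drawn triple on the left and double on the right. The trifluoromethyl group stays on N5 and the aryl ring stays on N2. How long are the new bonds at the saddle point? Which partner gives electrons, and what does it cost to bend each partner into shape?

The optimised saddle point has lengths of 2.27 Å for C1-N5 and 2.20 Å for N2-C9 at the transition state. The path ends with C1-N5 measuring 1.42 Å at the product end of the path and N2-C9 measuring 1.46 Å. For the next question, by bond order is meant the Wiberg bond order in the IAO basis, by charge the IAO charge, at B3LYP-D3(BJ)/def2-SVP. How far has each new bond come? The saddle point holds a bond order of 0.21 for C1-N5 at the transition state and a bond order of 0.29 for N2-C9. The two drawn multiple bonds stand at a bond order of 2.21 for C1-N4 and a bond order of 1.62 for N5-C9. Where between the two ends does this structure lie? On average the two forming bonds stand at 24% of their change in bond order, and the saddle point is early. Do the new bonds form in sequence or in one sweep? Along the path N2-C9 and C1-N5 change together, and the path has a single stage.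

Which partner gives electrons? Partner A has given up 0.13 e of charge at the transition state, and partner B has taken up 0.13 e of charge at the transition state. Turning to the frontier orbitals, the gap from the HOMO of partner A to the LUMO of partner B at B3LYP-D3(BJ)/def2-SVP, 4.2 eV, is smaller than the gap from the HOMO of partner B to the LUMO of partner A at B3LYP-D3(BJ)/def2-SVP, 6.3 eV.

Now for the energies: the level is ωB97M-V/def2-TZVP//B3LYP-D3(BJ)/def2-SVP in the gas phase, the energies are given in electronic energy and a barrier is counted from the separated molecules, unless something else is named. What does the bending cost? The step spends 11.5 kcal/mol of electronic energy to distort partner A into its transition-state shape at B3LYP-D3(BJ)/def2-SVP in the gas phase. It also spends 4.5 kcal/mol of electronic energy to distort partner B into its transition-state shape at B3LYP-D3(BJ)/def2-SVP in the gas phase. Against this stands an electronic interaction energy of -21.0 kcal/mol between the two distorted partners at the transition state at B3LYP-D3(BJ)/def2-SVP in the gas phase.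

How high is the barrier? The calculation gives a barrier of -1.9 kcal/mol in electronic energy above the separated molecules at ωB97M-V/def2-TZVP//B3LYP-D3(BJ)/def2-SVP in the gas phase. Next to it stands a barrier of 6.6 kcal/mol in electronic energy above the complex of the two partners at ωB97M-V/def2-TZVP//B3LYP-D3(BJ)/def2-SVP in the gas phase. The separated molecules first bind to a complex that lies 8.5 kcal/mol below them; the saddle point lies above that complex and below the separated molecules: hence the minus sign.

Where does the step end? The ring closes with a reaction energy that comes to -64.9 kcal/mol in electronic energy between the separate, relaxed molecules of the two sides at ωB97M-V/def2-TZVP//B3LYP-D3(BJ)/def2-SVP in the gas phase.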